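The bonds to be made and broken are read from the labels of `CC(C)[C:8]([C:7](C)=[O:1])=[C:10]=[O:4].[CH2:9]=[O:5]>>CC(C)[C:8]1=[C:7](C)[O:1][CH2:9][O:5][C:10]1=[O:4]`: O1-C9 and C10-O5 form, and no atom pair loses its bond outright. As drawn, from left to right, this step is a [4+2] cycloaddition of an alpha-oxoketene with a carbonyl compound to a 1,3-dioxin-4-one.

The ketene, `CC(C)[C:8]([C:7](C)=[O:1])=[C:10]=[O:4]`, has its carbon C8 joined to an isopropyl group, to the acetyl carbon C7 and, by a double bond, to C10. C7 carries a methyl group and the oxygen O1, and C10 carries the oxygen O4. The partner is formaldehyde, `[CH2:9]=[O:5]`, whose carbon C9 bears two hydrogens and a double bond to O5. C7-C8 rises to a double bond. O1-C7, C8-C10 and C9-O5 each drop to a single bond. The product, `CC(C)[C:8]1=[C:7](C)[O:1][CH2:9][O:5][C:10]1=[O:4]`, is a six-membered ring of C7, C8, C10, O5, C9 and O1. In that ring, C9 is a methylene group between the oxygens O1 and O5, C10 holds O4 outside the ring as a carbonyl oxygen, and the methyl and isopropyl groups stand on the two carbons of the ring double bond.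

Barriers are heights above the separated molecules; the structures are the gas-phase ones throughout, and a solvent model is laid on them in single-point calculations; the level is B3LYP-D3(BJ)/def2-SVP throughout, and the kind of energy is electronic. This step's barrier is 3.2 kcal/mol in the gas phase and 5.6 kcal/mol in a conductor-like polarizable continuum model of acetonitrile, and the shift is +2.4 kcal/mol. Looking at all 86 counted steps of this class, the same change of medium shifts the barrier by +2.6 kcal/mol in the median, and by +1.2 kcal/mol to +3.4 kcal/mol in eight of ten; this step is one of the counted; it lies within that span. When a further step of the class is taken up, add 2.6 kcal/mol to the value in the gas phase, and the result estimates that step's barrier in the conductor-like model of acetonitrile; that estimate has a margin of 1.4 kcal/mol (so far does the span reach from its median); the margin tells how well the one medium's barrier can stand in for the other's, nothing on the continuum model's accuracy; more than half of the median shift is margin here (1.4 kcal/mol of 2.6 kcal/mol): the direction carries to a further step, the size much less so. On the present step 3.2 kcal/mol plus 2.6 kcal/mol comes out at 5.8 kcal/mol; the calculation in the conductor-like model of acetonitrile gives 5.6 kcal/mol; the gap, 0.2 kcal/mol, lies inside the margin; the barrier in the gas phase, left as it is, lies 2.4 kcal/mol from the value computed in the conductor-like model of acetonitrile.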